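In the reactant `C/[C:4]([N:7]=[N+:8]=[N-:3])=[N:1]\c1ccccc1Cl`, a methyl group sits on C4 and a phenyl ring with chlorine at its ortho position sits on N1, while the azide chain runs from C4 through N7 and N8 to N3. The product is `C[c:4]1[n:7][n:8][n:3][n:1]1-c1ccccc1Cl`. It is a tetrazole, whose ring holds five atoms, one carbon and four nitrogen. The step drawn here, read from left to right, is an azide-tetrazole ring closure. The two ends that meet are N1, the imine nitrogen, and N3, the terminal nitrogen of the azide chain. In the reactant, N3 carries a formal negative charge and N8 a formal positive charge. The double bond between C4 and N1 is drawn with the methyl group and the chlorophenyl group on the same side, which places the azide chain across from the chlorophenyl group. One bond forms, N1-N3, and no bond breaks. This new bond closes the open chain of N1, C4, N7, N8 and N3 into the ring. In a drawing of the ring with alternating single and double bonds, N1-C4 and N7-N8 each drop to a single bond and C4-N7 rises to a double bond. The product side carries no formal charges. Both reaction energies are differences between the reactant and the product, each at its lowest located minimum, product side less reactant side; throughout this class one molecule becomes another; geometries, harmonic frequencies and energies are all computed at B3LYP-D3(BJ)/def2-SVP in the gas phase. The electronic reaction energy of this step, -9.9 kcal/mol, becomes -8.5 kcal/mol with zero-point energy: the correction amounts to +1.4 kcal/mol. Every vibration keeps some energy even at absolute zero, its zero-point energy; no molecule is gained or lost here, so the correction reflects stiffer or softer vibrations, not more or fewer of them. For the 14,077 computed steps of whatever class in which one molecule becomes another, the largest with 26 non-hydrogen atoms, 0.0 kcal/mol is the median correction, and from -0.9 kcal/mol to +1.8 kcal/mol lie four in five; without a class to go by, the estimate is the electronic reaction energy itself, give or take 1.8 kcal/mol. +1.0 kcal/mol is the median correction of 401 counted steps of this one class; four in five of them lie from +0.9 kcal/mol to +1.7 kcal/mol; the step told here stands inside that range. The class's rule gives a further step's reaction energy with zero-point energy as its electronic reaction energy plus 1.0 kcal/mol, give or take 0.7 kcal/mol, as far as that range reaches from the median; what the margin covers is the correction's spread, not the error of a reaction energy. This step by the coarser rule: -9.9 kcal/mol unchanged, against -8.5 kcal/mol from the calculation, a gap of 1.4 kcal/mol, inside that rule's margin of 1.8 kcal/mol. The class's rule on this step: -9.9 kcal/mol plus 1.0 kcal/mol gives -8.9 kcal/mol, 0.4 kcal/mol from the computed -8.5 kcal/mol, inside the class's margin of 0.7 kcal/mol; the nearer estimate is the class's.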